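Look first at the atoms that will react, and at what sits on them. In `CC[N+:3](=[CH2:8])[O-:1]`, the methylene carbon C8 is double-bonded to N3, N3 carries the ethyl group, and O1 is attached to N3 with a formal negative charge. In `Clc1ccc([C:2]#[CH:7])cc1`, a triple bond joins C2 and C7; C7 bears a hydrogen and C2 bears the 4-chlorophenyl group. The whole step as drawn is `CC[N+:3](=[CH2:8])[O-:1].Clc1ccc([C:2]#[CH:7])cc1>>CC[N:3]1[CH2:8][C:2](c2ccc(Cl)cc2)=[CH:7][O:1]1`.

What happens to these atoms? C8-C2 forms and O1-C7 forms, and the reacting atoms make a ring of five atoms at the transition state. C8-N3 drops to a single bond, and C2-C7 drops from a triple to a double bond.

What differs from member to member? The partner carrying C8 stays as it is, and the change lies in the group on C2, directly on a carbon of a forming bond. Alongside `[CH:7]#[C:2]c1ccc(Cl)cc1` you have `[CH:7]#[C:2]C(F)F`, `[CH:7]#[C:2]c1cccc(Cl)c1` and `[CH:7]#[C:2]c1ccccc1F`. Three of the groups are benzene rings bearing a halogen. The difluoromethyl group is the odd one as drawn: a saturated carbon with two fluorines. Among the rings, take the ring carbon bound to C2 as your reference. Chlorine stands para to it in the 4-chlorophenyl member and meta to it in the 3-chlorophenyl member, and fluorine stands ortho to it in the 2-fluorophenyl member.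

So what would one expect from the structures alone? The forecaster reasoned that the group on C2 would act in two ways, through the empty orbital of the triple bond and through the approach of C8. It expected that the difluoromethyl group would give the lowest barrier. It reasoned that this compact saturated group would pull strongly on the alkyne and would have no conjugation to give up. The three rings should each withdraw modestly and should each pay a small price in lost conjugation. Meta chlorine should act almost purely inductively, and that should make the 3-chlorophenyl alkyne the better partner. The forecaster argued that para chlorine would offset part of its pull by lone-pair donation into the ring, and that the 4-chlorophenyl member would come next. The forecaster judged that the ortho fluorine would stand in the way of C8 and of the nitrogen, and that the 2-fluorophenyl member would have the highest barrier.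

Time for energies, and a word on how they are counted: here the level is ωB97M-V/def2-TZVP//B3LYP-D3(BJ)/def2-SVP in the gas phase, energies are told in electronic energy and a barrier is measured from the separated molecules, save where something else is named.

The blind forecast that the barriers would rise in the order the difluoromethyl member, the 3-chlorophenyl member, the 4-chlorophenyl member and the 2-fluorophenyl member does not hold: in rising order of the barrier in electronic energy above the separated molecules at ωB97M-V/def2-TZVP//B3LYP-D3(BJ)/def2-SVP in the gas phase: the difluoromethyl member, 9.1 kcal/mol; the 2-fluorophenyl member, 12.1 kcal/mol; the 3-chlorophenyl member, 13.6 kcal/mol, and the 4-chlorophenyl member, 14.1 kcal/mol, about the same. Across the four members the calculation finds a range of 5.0 kcal/mol between the lowest and the highest value of the barrier in electronic energy above the separated molecules at ωB97M-V/def2-TZVP//B3LYP-D3(BJ)/def2-SVP in the gas phase in the series. And the method behind the geometries? It gives a range of 5.9 kcal/mol between the lowest and the highest value of the barrier in electronic energy above the separated molecules at B3LYP-D3(BJ)/def2-SVP in the gas phase in the series.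

Now step inside the transition state, with one convention settled: by bond order is meant the Wiberg bond order in the IAO basis, by charge the IAO charge, at B3LYP-D3(BJ)/def2-SVP. Where on the path does it lie? The transition state is early in all four members.

Which length do we look at? Take O1-C7: in rising order of the length of O1-C7 at the transition state: the 3-chlorophenyl member, 1.98 Å, and the 4-chlorophenyl member, 1.99 Å, and the 2-fluorophenyl member, 2.01 Å, about the same; the difluoromethyl member, 2.06 Å. For the other new bond, look at C8-C2 measuring 2.23 Å at the transition state of the difluoromethyl member, beside C8-C2 measuring 2.26 Å at the transition state of the 2-fluorophenyl member. Next to these stand C8-C2 measuring 2.25 Å at the transition state of the 3-chlorophenyl member and C8-C2 measuring 2.24 Å at the transition state of the 4-chlorophenyl member.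

How evenly do the two bonds grow? At the transition state of the difluoromethyl member, C8-C2 and O1-C7 are about equally far along, and at the transition state of the 2-fluorophenyl member, O1-C7 and C8-C2 are about equally far along. For the two chlorine cases, O1-C7 and C8-C2 are about equally far along at the transition state of the 3-chlorophenyl member, and O1-C7 and C8-C2 are about equally far along at the transition state of the 4-chlorophenyl member.

Now one atom, the carbon that carries the varied group: in rising order of the charge on C2 at the transition state: the difluoromethyl member, -0.15 e; the 2-fluorophenyl member, -0.11 e, and the 3-chlorophenyl member, -0.10 e, and the 4-chlorophenyl member, -0.10 e, about the same.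

Last, leave the saddle point and compare the two ends of the step: in rising order of the reaction energy in electronic energy between the separate, relaxed molecules of the two sides at ωB97M-V/def2-TZVP//B3LYP-D3(BJ)/def2-SVP in the gas phase: the difluoromethyl member, -55.8 kcal/mol; the 2-fluorophenyl member, -52.0 kcal/mol; the 3-chlorophenyl member, -49.8 kcal/mol, and the 4-chlorophenyl member, -49.2 kcal/mol, about the same. Does the reaction energy go along with the barrier here?

Among the four members, in every pair that differs in both, the lower barrier in electronic energy above the separated molecules at ωB97M-V/def2-TZVP//B3LYP-D3(BJ)/def2-SVP in the gas phase goes with the lower reaction energy between the separate, relaxed molecules of the two sides.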